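Question: which bonds change, and between which atoms, in `COC[C:8](=[C:5]=[O:4])[C:6](C)=[O:7].CO[C:3]#[CH:9]>>COC[c:8]1[c:5](=[O:4])[cH:9][c:3](OC)[o:7][c:6]1C`?

The ketene `COC[C:8](=[C:5]=[O:4])[C:6](C)=[O:7]` has C8 as its substituted end, joined by a double bond to C5, which in turn is joined by a double bond to O4. C8 bears two further groups: a methoxymethyl group and an acetyl group. The carbonyl carbon of that acetyl group is C6, which holds a methyl group and the double-bonded oxygen O7. The alkyne `CO[C:3]#[CH:9]` has a triple bond between C3 and C9; C3 bears a methoxy group and C9 bears a hydrogen.

As drawn, from left to right, this step is a [4+2] cycloaddition of an alpha-oxoketene with an alkyne to a 4H-pyran-4-one.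

The acetyl group and the ketene share C8, so O7, C6, C8 and C5 make a chain of four atoms. The two ends of that chain, O7 and C5, are the atoms that take up the alkyne. The oxygen end goes to the carbon with the methoxy group: O7-C3 forms. The ketene end goes to the carbon with the hydrogen: C5-C9 forms. Two bonds form, and no bond breaks. Along the chain, O7-C6 drops to a single bond, C8-C5 drops to a single bond, and C6-C8 rises to a double bond. The triple bond between C3 and C9 becomes a double bond.

The product `COC[c:8]1[c:5](=[O:4])[cH:9][c:3](OC)[o:7][c:6]1C` holds a new six-membered ring with one oxygen in it. In that ring O7 links C6 and C3, C3 carries the methoxy group, C9 carries the hydrogen, and C5 carries O4 as its carbonyl oxygen.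

Counted from the separated molecules: electronic energies, gas phase, geometries from B3LYP-D3(BJ)/def2-SVP throughout. -5.9 kcal/mol: by so much this step's barrier moves from B3LYP/def2-SVP, 10.2 kcal/mol, to B3LYP-D3(BJ)/def2-SVP, 4.3 kcal/mol. The class's own record, 127 steps computed alike: a median move of -6.0 kcal/mol, eight of ten from -6.9 kcal/mol to -5.2 kcal/mol: this step lies inside that span. In eight of ten or more of these steps the class's median, added to the barrier at B3LYP/def2-SVP, gave the barrier at B3LYP-D3(BJ)/def2-SVP to within 0.9 kcal/mol: on a next step of the class computed alike allow for that much. On this step itself 10.2 kcal/mol with the median added gives 4.2 kcal/mol, 0.1 kcal/mol from the 4.3 kcal/mol at B3LYP-D3(BJ)/def2-SVP: within that allowance; without the median added the miss is 5.9 kcal/mol; this step is one of the 127 steps counted.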